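Student: When the hydrogen molecule adds to this ketenimine and the small ring closes, what actually happens along the path, and where is the top?

Tutor: Let us begin at the reactant end, with both molecules still intact. One partner is `C/[CH:1]=[C:4](/C)N=[C:3]=[CH2:6]`. Read it from the named atoms: C1 is an alkene carbon that carries a methyl group and one hydrogen, and it is doubly bonded to C4. C4 carries a methyl group of its own and is singly bonded to nitrogen. That nitrogen is doubly bonded to C3, and C3 in turn is doubly bonded to the terminal methylene carbon C6. The other partner is `[H][H]`, simply Ha joined to Hb.

Now look at the product, `C[CH2:1][C:4]1(C)N=[C:3]1[CH3:6]`. C4, nitrogen and C3 make up a ring of three atoms, with the carbon-nitrogen double bond kept inside it. C1 has become part of an ethyl group on C4, and C6 has become a methyl group on C3. Comparing the two drawings gives the list of changes. C1-Ha forms, C6-Hb forms and C4-C3 forms, which is three new bonds. Ha-Hb breaks. C4-C1 drops to a single bond, and C6-C3 drops to a single bond as well. The reacting atoms C1, C4, C3, C6, Hb and Ha form a ring of six atoms at the transition state.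

That leaves open questions. Where on the path does the transition state lie? How high is it? Do the two new bonds to hydrogen change together or one after the other?

Two conventions are needed for the walk along the path. For the energies, barriers are counted from the complex of the two partners; unless something else is named they are given in electronic energy, in the gas phase, at B3LYP-D3(BJ)/def2-SVP. For the bonds, by bond order is meant the Wiberg bond order in the IAO basis, by charge the IAO charge.

The place to look now is close to the top of the climb, where the distance between the two hydrogens can be set beside the carbon-hydrogen contacts and the closing ring bond: at 51% of the stretch of the path in which the bonds change the electronic energy at B3LYP-D3(BJ)/def2-SVP in the gas phase is 52.5 kcal/mol above the complex of the two partners, with C1-Ha at 1.57 Å (bond order 0.34), C6-Hb at 1.55 Å (0.35), C4-C3 at 1.84 Å (0.39), Ha-Hb at 0.95 Å (0.53). As for the location of the saddle point itself, the transition state lies at 53% of the stretch of the path in which the bonds change. The climb to it comes out as a barrier of 52.6 kcal/mol in electronic energy above the complex of the two partners at B3LYP-D3(BJ)/def2-SVP in the gas phase. A second energy evaluation on the same geometry yields a barrier of 55.5 kcal/mol in electronic energy above the complex of the two partners at ωB97M-V/def2-TZVP//B3LYP-D3(BJ)/def2-SVP in the gas phase.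

On the question of sequence for the two hydrogens, along the path C6-Hb and C1-Ha change together.

What remains is the product end. There the thing to inspect is the three-membered ring bond, alongside the two finished bonds to hydrogen and the gap between the atoms that once made up the hydrogen molecule: at 99% of the stretch of the path in which the bonds change the electronic energy at B3LYP-D3(BJ)/def2-SVP in the gas phase is 10.9 kcal/mol above the complex of the two partners, with C1-Ha at 1.12 Å (bond order 0.92), C6-Hb at 1.10 Å (0.91), C4-C3 at 1.63 Å (0.84), Ha-Hb at 1.72 Å (0.02).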